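Problem. The hydrazine-substituted allylic alcohol `C=C(CO)NN` is asked to fall apart in a single step into `CO` and `C=C=NN`, written with labels as `C=[C:1]([NH:4]N)[CH2:7]O>>O[CH3:7].C=[C:1]=[N:4]N`. How high is the barrier of this step, and what is its reaction energy? The convention for the answer is this: barriers are counted from the reactant as the data set optimised it on its own; unless something else is named they are given in electronic energy, in the gas phase, at B3LYP-D3/TZVP. The energies are the RGD1 data set's own, at B3LYP-D3/TZVP; the set assigned the saddle point to this reaction with a trained classifier and reports no path followed from it at a DFT level; bond orders and charges are ours, at B3LYP-D3(BJ)/def2-SVP on the data set's geometries.

Solution. Begin with what the drawings show. In the reactant C1 carries three things: a terminal methylene group through a double bond, the hydroxymethyl carbon C7, and the nitrogen N4, which bears H4 and an amino group. In the products C7 sits in methanol with H4 attached, and C1 is the middle carbon of a cumulated chain with a double bond on each side. So C7-H4 forms, N4-H4 breaks and C7-C1 breaks, while N4-C1 rises to a double bond. H4, N4, C1 and C7 are the reacting atoms, and they make a ring of four atoms at the saddle point.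

What does such a ring cost? The forecaster reasoned that a hydrogen shift through four centres forces the bridged atoms close and leaves poor overlap between the breaking and forming bonds. It reasoned that the cumulated product is high in energy, and it expected this to keep the saddle point high as well. The forecaster thought that the oxygen on C7 would temper the carbanion-like character building up on that carbon. On these arguments it expected a demanding step, dearer than a transfer through six centres would be.

For the climb the calculation gives a barrier in electronic energy at B3LYP-D3/TZVP in the gas phase (above the reactant as the data set optimised it on its own) that comes to 99.7 kcal/mol. On the height of the barrier: the blind forecast of 62.0 kcal/mol for the barrier in electronic energy at B3LYP-D3/TZVP in the gas phase (above the reactant as the data set optimised it on its own) lies 37.7 kcal/mol under the calculated value.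

The second quantity asked for compares the two sides. Here the calculation gives a 25.4 kcal/mol reaction energy in electronic energy at B3LYP-D3/TZVP in the gas phase (between the molecules of the two sides, each as the data set optimised it on its own). For the back reaction, methanol adding to the cumulated product, it gives a reverse barrier in electronic energy at B3LYP-D3/TZVP in the gas phase (above the separate products, each as the data set optimised it on its own) that comes to 74.3 kcal/mol.

Next, what does the four-membered ring look like at the saddle point? The forecaster expected the carbon-carbon bond to be strongly stretched there. It expected the hydrogen to be close to C7 but at a distance beyond that of an ordinary bond between carbon and hydrogen.

The calculated saddle point has lengths of 1.32 Å for C7-H4 and 1.48 Å for N4-H4 and 1.84 Å for C7-C1 at the transition state. On the new bond to hydrogen: the forecast of 1.45 Å for C7-H4 is 0.13 Å longer than the calculated value and counts as a hit. On the bond between the two carbons: the forecast of 2.15 Å for C7-C1 is 0.31 Å longer than the calculated value.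

Distances alone do not tell how much bonding is left, and bond orders are the tool for that. A word on terms: by bond order is meant the Wiberg bond order in the IAO basis, by charge the IAO charge, at B3LYP-D3(BJ)/def2-SVP on the data set's geometries. The ring at the saddle point shows a C7-H4 bond order of 0.39 at the transition state, an N4-H4 bond order of 0.27 and a C7-C1 bond order of 0.55. The fourth side of the ring shows an N4-C1 bond order of 1.50.

How far has each bond come between reactant and product? For the two bonds to hydrogen: N4-H4 stands at 70% of its change in bond order, and C7-H4 stands at 41% of its change in bond order. For the carbon-carbon bond: C7-C1 stands at 44% of its change in bond order. Comparing the two breaking bonds, N4-H4 is further along than C7-C1 at the transition state. Comparing the two bonds at C7, at the transition state, C7-C1 and C7-H4 are about equally far along. Over the whole ring, on average the three forming and breaking bonds stand at 52% of their change in bond order at the transition state, and the transition state is central.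

Finally, where does the charge sit on the hydrogen and its two partners? The calculation gives H4 with a charge of 0.28 e at the transition state, N4 with a charge of -0.29 e and C7 with a charge of -0.14 e.

The answer: a barrier of 99.7 kcal/mol in electronic energy at B3LYP-D3/TZVP in the gas phase (above the reactant as the data set optimised it on its own); a reaction energy of 25.4 kcal/mol in electronic energy at B3LYP-D3/TZVP in the gas phase (between the molecules of the two sides, each as the data set optimised it on its own).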